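Notes on one step, drawn with labels: `CC(C)(C)C=[C:4]=[O:7].O=[C:1]=[CH:3]F>>CC(C)(C)/C=[C:4]1\[O:7][C:1](=O)[C@@H:3]1F`. The step drawn here, read from left to right, is a [2+2] cycloaddition of two ketenes to a 4-alkylidene beta-lactone (the diketene type).

Two bonds form: C3-C4 and C1-O7. On the drawing, nothing comes apart completely, but two double bonds are gone: C3-C1 drops to a single bond, and C4-O7 drops to a single bond.

Left side, two separate ketenes. The one with the tert-butyl group is `CC(C)(C)C=[C:4]=[O:7]`, tert-butylketene. C4 is its central carbon and O7 its terminal oxygen. The tert-butyl group sits on the neighbouring carbon, one atom away from the reacting C4. The other ketene is `O=[C:1]=[CH:3]F`, fluoroketene. C1 is its central carbon and C3 its terminal carbon, and fluorine and one hydrogen sit on C3.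

Right side, one molecule: `CC(C)(C)/C=[C:4]1\[O:7][C:1](=O)[C@@H:3]1F`. It contains a four-membered ring. O7, terminal on the left, is the ring oxygen on the right, lying between C4 and C1. C3 lies between C1 and C4 and is drawn as a stereocentre with one defined configuration. C1 is now the carbonyl carbon of the lactone. C4 is the ring carbon carrying the exocyclic double bond to the tert-butyl-bearing carbon, and that alkene is drawn with one defined geometry.

The class is one in which two molecules become one; geometries, harmonic frequencies and energies are all computed at B3LYP-D3(BJ)/def2-SVP in the gas phase; a reaction energy here is the product side's energy less the reactant side's, taken between the separate, relaxed molecules of the two sides. In electronic energy the reaction energy is -38.9 kcal/mol, with zero-point energy -34.4 kcal/mol: this step's correction comes to +4.5 kcal/mol. The correction is a change in zero-point energy, the energy that every vibration keeps even at absolute zero: two molecules end as one, so free motion has turned into further vibrations, and the product side holds more zero-point energy. Whatever the class, over 22,029 computed steps in which two molecules become one, the largest with 28 non-hydrogen atoms, +4.5 kcal/mol is the median correction, and from +3.4 kcal/mol to +5.6 kcal/mol lie four in five; for a step whose class is not counted, that gives: electronic reaction energy plus 4.5 kcal/mol, margin 1.1 kcal/mol. That count is mostly of cycloadditions, though, and a whole class of any kind can lie outside its margin. +4.1 kcal/mol is the median correction of 134 counted steps of this one class; four in five of them lie from +3.8 kcal/mol to +4.7 kcal/mol; the step told here stands inside that range. To estimate the reaction energy with zero-point energy of a further step of this class, add 4.1 kcal/mol to its electronic reaction energy and allow 0.6 kcal/mol, as far as that range reaches from the median; a margin here is on the correction alone, not on the reaction energy's own accuracy. On this step the rule by the count of molecules gives -34.4 kcal/mol, which is the computed value to the tenth. The class's rule yields -38.9 kcal/mol plus 4.1 kcal/mol, that is -34.8 kcal/mol, and leaves 0.4 kcal/mol to the computed -34.4 kcal/mol: inside the class's margin of 0.6 kcal/mol; here the coarser rule comes nearer.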